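On the left of `C[O:8][C@@:1](C)(O)[C@@H:3](C)[OH:2]>>C[O:8][C@@H:3](C)[C:1](C)(O)[OH:2]`, C1 holds a methoxy group through O8 and also a hydroxyl group, and its neighbour C3 holds a second hydroxyl group through O2. Two carbon-oxygen bonds form and two carbon-oxygen bonds break: this step and the other members of its class, steps that start from one molecule, taken from two public data sets and computed anew, share this pattern of bonds. The sorting looks at the changing bonds and at which of them share an atom, at nothing beyond in the molecule; the members hold up to 9 non-hydrogen atoms. The two carbons are bonded to each other and each bears a methyl group, giving a chain of four carbons with oxygen on both inner atoms. C1 has four different groups and no hydrogen, and C3 has one hydrogen, so both carbons are stereocentres as drawn. O8 stands between C1 and a methyl group, while O2 carries a hydrogen. Reactant and product contain the same atoms, so they are isomers, and neither carries a formal charge. The two oxygens trade carbons: C1-O8 breaks and C3-O2 breaks, C1-O2 forms and C3-O8 forms. At the saddle point the reacting atoms C1, O2, C3 and O8 form a ring of four atoms. New in the product `C[O:8][C@@H:3](C)[C:1](C)(O)[OH:2]` are two hydroxyl groups on C1 and the methoxy group on C3, which is now the only stereocentre drawn. Both barriers are electronic energies in the gas phase, counted from the minimum at the reactant end of the path, on geometries from B3LYP-D3(BJ)/def2-SVP. At B3LYP/def2-SVP this step's barrier is 82.1 kcal/mol, at B3LYP-D3(BJ)/def2-SVP 82.0 kcal/mol: a move by -0.1 kcal/mol. For that change the class's median is -0.3 kcal/mol over 127 steps computed alike; eight of ten lie between -0.6 kcal/mol and 0.0 kcal/mol; this step lies inside that span. The class's median move is small, -0.3 kcal/mol, so it is the allowance that counts; what carries over to a next step computed alike is the barrier at B3LYP/def2-SVP plus the class's median, with an allowance of 0.3 kcal/mol, as an estimate of the barrier at B3LYP-D3(BJ)/def2-SVP: the sum lay that near in eight of ten or more of the steps counted. With nothing added this step's barriers at B3LYP/def2-SVP and at B3LYP-D3(BJ)/def2-SVP lie 0.1 kcal/mol apart; with the median added the sum reads 81.8 kcal/mol and misses by 0.2 kcal/mol: within the allowance; on this step the median added makes the miss larger, not smaller. The 127 steps counted include this step.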